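Which number should I quote as "the barrier" of this reaction, `c1cc(cc(Oc2c[n:3]cc(n2)Cl)c1)NC(=O)Nc1noc(c1)C(C)(C)C.C[CH2:4][Br:6]>>N(c1cc(Oc2c[n+:3]([CH2:4]C)cc(n2)Cl)ccc1)C(=O)Nc1noc(C(C)(C)C)c1.[Br-:6]`?

Take the bonds: N3-C4 forms and C4-Br6 breaks. C4 is the methylene carbon of the bromoethane, and N3 is a ring nitrogen of the substrate. That substrate carries a six-membered ring with two nitrogens and a chlorine. In the product N3 carries the ethyl group and a formal positive charge, and Br6 is a bromide anion. In kind, the step is a displacement of halide from an alkyl halide by the ring nitrogen of a pyridine-type heteroarene.

Three questions are open. How high is the saddle point between these two sides? What happens to that height when the kind of energy changes? And what happens when the zero of the count changes?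

We need one convention for the numbers: barriers start from the separate molecules, as gas-phase electronic energy, if nothing else is said. The structures and energies stem from a neural network potential named OrbMol v2.

For this step, the calculation shows a barrier of 26.1 kcal/mol above the isolated molecules, in electronic energy. The path was traced from a single initial conformer.

The next kind of energy on hand is free energy, with the low modes treated after Grimme. In that treatment each vibration's entropy lies between that of a harmonic oscillator and that of a free rotor, the softer vibrations lying nearer the rotor, while zero-point energy and enthalpy stay harmonic. With this exchange, the barrier measured from the isolated molecules climbs by 15.4 kcal/mol once free energy (1 atm, 298 K, low modes treated after Grimme) is used instead of electronic energy. Quoted this way, the step has a barrier of 41.5 kcal/mol above the separate molecules, in free energy.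

Now turn to the zero. Where does the count begin when the two partners sit together as a pair? For that pair, the saddle point comes out at a barrier of 34.1 kcal/mol above the complex of the two partners, in electronic energy. Counting from the partners' complex instead of the separate molecules adds 8.0 kcal/mol to the electronic barrier. The same pair, taken in the other kind of energy, gives a barrier of 35.8 kcal/mol above the complex of the two partners, in free energy. The potential was trained to match ωB97M-V with def2-TZVPD.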